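Start with the groups on and next to the reacting atoms in `COc1cccc(/[N:9]=[C:3](\C)[N-:5][N+:2]#[C:8]C)c1>>COc1cccc(-[n:9]2[c:8](C)[n:2][n:5][c:3]2C)c1`. As drawn, from left to right, this step is a ring closure of an N-imidoyl nitrile imine to a 4H-1,2,4-triazole.

C8 carries a methyl group and is bound to N2 by a triple bond. N9 carries a phenyl ring with a methoxy group meta to the nitrogen, and it is bound to C3 by a double bond. C3 carries a second methyl group and is also bound to N5, and N5 is bound to N2 by a single bond. The reactant is an open chain of five atoms, N9, C3, N5, N2 and C8, with N9 and C8 as its two ends. It has a formal plus on N2 and a formal minus on N5, and the molecule as a whole is neutral.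

The product is one neutral molecule with a five-membered ring of three nitrogens and two carbons, and no atom in it has a formal charge. N2 and N5 are neighbours in this ring, and N9 stands opposite them, between the two methyl-bearing carbons. One bond is new, C8-N9, and it joins the two ends of the chain; no bond is gone. N9 has two neighbours on the left and three on the right, and the same count applies to C8. C8-N2 is a triple bond on the left and is drawn double on the right. C3-N9 drops to a single bond, and N5-C3 rises to a double bond.

One set of geometries, optimised at B3LYP-D3(BJ)/def2-SVP, serves both levels; the energies are electronic, in the gas phase; each reaction energy is taken between the reactant and the product, each at its lowest located minimum. This step's reaction energy reads -52.6 kcal/mol at B3LYP-D3(BJ)/def2-SVP and -51.4 kcal/mol at B3LYP-D3(BJ)/def2-TZVP; that is a shift of +1.2 kcal/mol. For this class (33 counted steps), the same change of level shifts the reaction energy by +1.2 kcal/mol in the median, by +1.0 kcal/mol to +2.2 kcal/mol in eight of ten; this step, one of those counted, lies inside that span. As to a further step of the class, add 1.2 kcal/mol to the value at B3LYP-D3(BJ)/def2-SVP, and the result estimates that step's reaction energy at B3LYP-D3(BJ)/def2-TZVP, allowing 1.0 kcal/mol, that span's farthest reach from its median; that margin is on the change of level alone. Worked on this step, -52.6 kcal/mol plus 1.2 kcal/mol makes -51.4 kcal/mol: the value at B3LYP-D3(BJ)/def2-TZVP, to the tenth. B3LYP-D3(BJ)/def2-TZVP puts this step's reaction energy too high: on the same geometries ωB97M-V/def2-TZVP gives -59.6 kcal/mol.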